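We begin with what stays the same on both sides of the step: the quinazoline core keeps its phenyl ring and its pyrrolidine amide, and the lactam ring stays whole. On the board we write the iodoquinazoline amide and its copper partner: `O=C(c1nc(-c2ccccc2)c2c[c:3]([I:6])ccc2n1)N1CCCC1.[Cu:1]<-1(<-[NH](CC[NH:4]1C)C)[N:2]1C(CCC1)=[O:5]>>[Cu:1]<-1(<-[NH:4](CC[NH]1C)C)([N:2]1C(=[O:5])CCC1)([c:3]1ccc2c(c(nc(C(N3CCCC3)=O)n2)-c2ccccc2)c1)[I:6]`. In the starting complex Cu1 holds dimethylethylenediamine and a deprotonated pyrrolidinone. We put H4 on an amine nitrogen of the diamine, and O5 on the carbonyl carbon of the ring that carries N2. The step is the cleavage of an aryl-halogen bond at a neutral copper complex, an oxidative addition. The two drawn molecules form one complex at the start, and as the drawing has it, Cu1-C3 and Cu1-I6 form while C3-I6 breaks. The source of energies and structures is a neural network potential named OrbMol v2. Arrows in the drawing mark ligands that give both electrons of the bond.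

The forecaster saw the structures, the type of step, the method and a remark on the start, and no number. The forecaster took Cu1 as a low-valent centre made electron-rich by the anionic amidate at N2, yet reasoned that copper resists the trivalent state, and so looked for an uphill step with a substantial barrier. The fused diazine ring and its electron-withdrawing amide, it judged, pulled density from C3 and eased the charge arriving from the metal at the transition state, taking a little off the barrier against a plain iodoarene. The phenyl group seemed remote and C3 carried no crowding neighbour, so sterics counted for little. The forecaster judged the start a loose adduct held by dispersion and by hydrogen bonds from the amine hydrogens, and reasoned that the climb had to pay for that hold as well, with nothing in the gas phase to ease the polarised saddle point. It expected the end to be a crowded trivalent copper species whose strong new bonds failed to repay the lost aryl-iodine bond and the promotion of the metal, which left it above the start and placed the saddle point fairly late, with the bond to C3 nearly formed.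

OrbMol v2 imitates ωB97M-V/def2-TZVPD; a small network trained at that level on like steps corrected its electronic energies. The complex was taken as a singlet throughout. What does the climb from the start cost us? The zero is the starting minimum, with gas-phase electronic energy, save where noted. We find a barrier of 13.1 kcal/mol in electronic energy. Just one starting conformer and arrangement of the partners was followed. At the start the aryl halide lies beside the complex and is not bound to Cu1, so the barrier holds its whole approach. And where does the end land? The end lies 10.4 kcal/mol above the start in electronic energy, and from there we write down a return barrier of 2.7 kcal/mol in electronic energy. One barrier of the step, forward or back, lies near the method's error. The electronic energies hold no zero-point energy. We add to the board a free energy barrier of 11.9 kcal/mol at 298 K and one atmosphere (Grimme's treatment of low modes), and the free energy of the step at 298 K comes to 9.1 kcal/mol. Thermal terms stem from the potential without the correction.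

Now we put the lengths on the board, starting with the atoms that change partners. C3-I6 measures 2.42 Å at the saddle, against 2.09 Å in the first minimum and 2.90 Å in the second minimum. Cu1-C3 passes from 2.03 Å at the transition state to 1.91 Å in the second minimum, and Cu1-I6 runs from 2.52 Å at the transition state to 2.47 Å in the second minimum. Cu1-N2 is 2.02 Å in the transition state and 1.94 Å in the second minimum. The angle C3-Cu1-I6 is 63° at the saddle point and 82° in the second minimum, and the angle N2-Cu1-C3 passes from 97° at the transition state to 87° in the second minimum. And what of the amine hydrogen and the carbonyl oxygen? In the first minimum H4···O5 is 1.9 Å, at the saddle point 1.8 Å, in the second minimum 1.8 Å.

Now the forecast goes beside the calculation, item by item. The forecast of 24.0 kcal/mol for the barrier in electronic energy ended up 10.9 kcal/mol too high. The forecast of 9.0 kcal/mol for end minus start in electronic energy came out 1.4 kcal/mol too low. On Cu1-C3 in the transition structure the forecaster named 1.98 Å, which is 0.05 Å too short, and the forecast of 2.42 Å for C3-I6 in the transition structure met the computed value. The other steps of the cycle were not computed. At the end of this step one nitrogen of the chelating ligand is held only loosely by copper.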